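A: Take the two reactants as drawn: `C[C:3](=O)[CH2:9][CH2:2][C:7](N)=O` and `C[C:3](=O)[CH2:9][CH:2](C)[C:7](N)=O`. Each has a ketone carbon, C3, carrying a methyl group, and an amide carbon, C7, carrying the amino group. Between them sit two saturated carbons, C9 next to C3 and C2 next to C7.

B: And the labelled reaction?

A: For the hydrogen member it is `C[C:3](=O)[CH2:9][CH2:2][C:7](N)=O>>[CH2:2]=[CH2:9].C[C:3](=O)[C:7](N)=O`. C2-C7 breaks, C9-C3 breaks, and C7-C3 forms between the two carbonyl carbons. In the product C2 and C9 are the two carbons of an alkene. The reacting atoms form a ring of four at the transition state.

B: Where does the one change sit?

A: On C2 itself, an atom that gives up a bond. In one member C2 carries two hydrogens, in the other a hydrogen and a methyl group, and the alkene is `C=C` or `C=CC`. The other product, `CC(=O)C(N)=O`, is common to both.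

B: What would one say from the structures alone?

A: The forecaster reasoned that C2 would be partly unbound at the saddle point and would carry radical-like or cationic character. It reasoned that an alkyl group should stabilise such a carbon by polarisation. The forecaster argued that the alkene with the additional substituent would be the more stable one, and that this should be felt at the saddle point. It thought that the methyl group would also push the reactant up in energy. The forecaster expected the methyl member to have the lower barrier, and it expected the gap to be small.

B: Conventions, then the energies.

A: For all energies here, what follows is electronic energy at B3LYP-D3/TZVP in the gas phase wherever nothing else is named, with each barrier counted from the reactant as the data set optimised it on its own. The energies are the RGD1 data set's own, at B3LYP-D3/TZVP; the set assigned each saddle point to its reaction with a trained classifier and reports no path followed from any of them at a DFT level; bond orders and charges are ours, at B3LYP-D3(BJ)/def2-SVP on the data set's geometries. On which member: the blind forecast that the methyl member would have the lower barrier holds: the barrier in electronic energy at B3LYP-D3/TZVP in the gas phase (above the reactant as the data set optimised it on its own) for the hydrogen member, 86.1 kcal/mol, is higher than that for the methyl member, 78.2 kcal/mol.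

B: And the size of the gap?

A: The blind forecast of 2.0 kcal/mol for the gap by which the methyl member would lie below the other, both barriers taken in electronic energy at B3LYP-D3/TZVP in the gas phase (above the reactant as the data set optimised it on its own), came out 5.9 kcal/mol too small. Between the two members, the barrier in electronic energy at B3LYP-D3/TZVP in the gas phase (above the reactant as the data set optimised it on its own) of the methyl member lies 7.9 kcal/mol below that of the hydrogen member.

B: Do the product sides differ too?

A: In the calculation, the reaction energy in electronic energy at B3LYP-D3/TZVP in the gas phase (between the molecules of the two sides, each as the data set optimised it on its own) for the hydrogen member, 28.2 kcal/mol, is higher than that for the methyl member, 26.2 kcal/mol.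

B: Now the two saddle points. What do the bond orders and charges mean here?

A: Throughout, charges are IAO charges and bond orders are Wiberg bond orders in the IAO basis, at B3LYP-D3(BJ)/def2-SVP on the data set's geometries. On their position, the transition state is central in both members. A good deal is shared: the two members are about the same in the share of its change in bond order that C7-C3 has made, the share of its change in bond order that C2-C7 has made, the charge on C7 and the charge on C9, all at the transition state.

B: The methyl group stands on C2. What charge does that carbon carry?

A: Here the two part: the charge on C2 at the transition state of the methyl member, 0.03 e, is more positive than that at the transition state of the hydrogen member, -0.15 e.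

B: That leaves the breaking bond at the ketone side, C9-C3.

A: Within the hydrogen member, at the transition state of the hydrogen member, C2-C7 is further along than C9-C3, and at the transition state of the hydrogen member, C9-C3 is less advanced than C7-C3. Within the methyl member, C2-C7 is further along than C9-C3 at the transition state of the methyl member, and at the transition state of the methyl member, C7-C3 is further along than C9-C3. Side by side, the share of its change in bond order that C9-C3 has made at the transition state of the methyl member, 22%, is smaller than that at the transition state of the hydrogen member, 35%.

B: Does the share of C9-C3 go along with the barrier in this pair?

A: In this pair the lower barrier in electronic energy at B3LYP-D3/TZVP in the gas phase goes with the smaller share of its change in bond order that C9-C3 has made at the transition state.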